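`N#C[C:2]([CH:4]=[CH2:3])=[CH2:9].C1CC1[CH:8]=[O:6]`

Two bonds have to be made: C3-C8 forms and C9-O6 forms. Nothing breaks outright. C3-C4 drops to a single bond, C2-C9 drops to a single bond, C8-O6 drops to a single bond, and C4-C2 rises to a double bond.

Now who carries what. The diene is `N#C[C:2]([CH:4]=[CH2:3])=[CH2:9]`: an open chain of four carbons, running C9, C2, C4, C3, with a methylene end at each terminus. The cyano group sits on C2, an inner carbon that carries no hydrogen. C4, the other inner carbon, carries one hydrogen and no substituent. So one reacting end, C9, is directly attached to the cyano-bearing carbon, and the other end, C3, is attached to the unsubstituted inner carbon.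

The other molecule is `C1CC1[CH:8]=[O:6]`, an aldehyde. C8 is the carbonyl carbon and O6 its oxygen. C8 carries one hydrogen and a cyclopropyl group, a three-membered carbon ring attached directly to the reacting carbon.

At the transition state the reacting atoms form a ring of six atoms, and its shape is endo.

The product is `N#C[C:2]1=[CH:4][CH2:3][C@H:8](C2CC2)[O:6][CH2:9]1`, a six-membered ring of five carbons and one oxygen, running C2, C4, C3, C8, O6, C9 and back to C2. Where everything ends up: the cyano group stays on C2, now a ring alkene carbon, with C4 and its hydrogen beside it. C3 is a ring methylene between C4 and C8. C9 is a ring methylene between C2 and O6. C8 keeps its hydrogen and the intact cyclopropyl group, stands next to the ring oxygen, and is drawn as a stereocentre.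

30 reactions that we have computed ourselves make up a card of this reaction's class: each, as drawn, a hetero-Diels-Alder reaction of a diene with a heterodienophile, each with a path that joins its two ends; all of them pair a 2-substituted open-chain diene with an aliphatic aldehyde. Energies are electronic energies at ωB97M-V/def2-TZVP//B3LYP-D3(BJ)/def2-SVP in the gas phase; a barrier counts from the separated molecules. On the card the middle eight tenths of the barriers run from 19.1 kcal/mol to 29.4 kcal/mol, around a median of 27.0 kcal/mol. How far such an estimate carries, the members show: left out in turn and given the median of the others, they are missed by 2.6 kcal/mol on the mean; for 60% of them the estimate lies within two kcal/mol. Made without this reaction, the estimate is 27.0 kcal/mol. The barrier from the calculation itself is 26.9 kcal/mol. That lies inside the span of the card's middle eight tenths. At 0.1 kcal/mol too high, the estimate's miss is smaller than the card's mean error of 2.6 kcal/mol. At the saddle point, C3-C8: between 2.03 Å and 2.10 Å in eight of ten of the card's reactions, 2.06 Å by the card's estimate, 2.13 Å in the calculation; C9-O6: between 1.95 Å and 2.04 Å in eight of ten of the card's reactions, 2.00 Å by the card's estimate, 1.90 Å in the calculation. As judged by how far its bonds have changed, the saddle point is central.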